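Take a look at the step in front of you: `CC(C)C/[C:6]([CH-:2][N+:9]#[C:5]C)=[N:1]\C>>CC(C)C[c:6]1[cH:2][n:9][c:5](C)[n:1]1C`. The step drawn here, read from left to right, is a ring closure of a C-imidoyl nitrile ylide to an imidazole. Which bonds have to be made and broken? C5-N1 is the one new bond, and no bond breaks as drawn. What do the other bonds do? C5-N9 drops from a triple to a double bond, C6-N1 drops from a double to a single bond, and C2-C6 rises from a single to a double bond. Now look at the open chain of the reactant, which runs from C6 through C2 and N9 to C5. C2 carries one hydrogen and the formal negative charge, and N9 carries the formal positive charge. What sits at the two ends of the new bond? C5 bears a methyl group, and N1 bears a methyl group of its own. C6, the carbon on the far side of N1, bears an isobutyl group. And the product? You now have a ring of five atoms with no formal charges, and N9 bears no group beyond its two ring neighbours. All barriers rest on electronic energies from B3LYP-D3(BJ)/def2-SVP; no structure was relaxed in a solvent model: each such model acts on the gas-phase geometries as they are; every barrier is taken from the reactant at its lowest located minimum. This step's barrier is 2.6 kcal/mol in the gas phase and 3.2 kcal/mol in a conductor-like polarizable continuum model of toluene, a shift of +0.6 kcal/mol with the change of medium. With 64 steps of this class counted, the median of the shifts is +0.5 kcal/mol, and +0.2 kcal/mol to +0.8 kcal/mol is the span of eight in ten; this step, itself counted, lies within that span. If a further step of this class is in question, its barrier in the gas phase plus 0.5 kcal/mol stands for the one in the conductor-like model of toluene, plus or minus 0.3 kcal/mol, the farthest that the span runs from its median; what the margin covers is the shift's spread among the counted steps, not a model's error; more than half of the median shift is margin here (0.3 kcal/mol of 0.5 kcal/mol): the direction carries to a further step, the size much less so. This step's barrier by the rule is 2.6 kcal/mol plus 0.5 kcal/mol, which is 3.1 kcal/mol, while the conductor-like model of toluene gives 3.2 kcal/mol; the two lie 0.1 kcal/mol apart, inside the margin; had nothing been added, 0.6 kcal/mol would lie between the two.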